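Start with what sits on the reacting atoms in `c1csc([C:7]#[N+:4][O-:2])c1.CCN(C)[C:6]#[N:8]>>CCN(C)[c:6]1[o:2][n:4][c:7](-c2cccs2)[n:8]1`. A thiophene ring is attached directly at C7, the carbon end of the nitrile oxide, and the other end of that unit is O2, joined through N4. The partner has a nitrogen bearing one ethyl and one methyl group, and that nitrogen is attached at C6, the carbon of the cyano group, with N8 at the other end. The step drawn here, read from left to right, is a 1,3-dipolar cycloaddition of a nitrile oxide to a cyano group. Two new bonds form, C7-N8 and O2-C6, and they close a five-membered ring made of O2, N4, C7, N8 and C6. C7-N4 and N8-C6 are drawn triple on the left, and on the right both stand inside that ring, with N4-O2 beside them. The thiophene ring ends up on C7 and the amino nitrogen on C6, with N8 between those two carbons.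

Anyone planning this coupling has plain questions. How high is the climb to the saddle point? Which of the several numbers that go by the name of barrier is the one to quote, and how far apart do they lie?

Unless something else is named, barriers are counted from the separated molecules and given in electronic energy, in the gas phase, at ωB97M-V/def2-TZVP//B3LYP-D3(BJ)/def2-SVP. Begin with the bare figure: the calculation finds a barrier of 11.4 kcal/mol in electronic energy above the separated molecules at ωB97M-V/def2-TZVP//B3LYP-D3(BJ)/def2-SVP in the gas phase. Put the zero-point energy in, and the step has a barrier of 12.0 kcal/mol in electronic energy with zero-point energy above the separated molecules at ωB97M-V/def2-TZVP//B3LYP-D3(BJ)/def2-SVP in the gas phase. Looked at from the cheaper level, the barrier, counted from the separated molecules, moves by 0.6 kcal/mol when electronic energy with zero-point energy takes the place of electronic energy at B3LYP-D3(BJ)/def2-SVP in the gas phase: the two values count as about the same.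

The enthalpy of activation is the heat that has to go in, at constant pressure, to bring the starting molecules up to the saddle point. For this step the computed value is a barrier of 11.7 kcal/mol in enthalpy above the separated molecules at ωB97M-V/def2-TZVP//B3LYP-D3(BJ)/def2-SVP in the gas phase. The barrier, counted from the separated molecules, moves by 0.3 kcal/mol when enthalpy takes the place of electronic energy at B3LYP-D3(BJ)/def2-SVP in the gas phase: the two values count as about the same.

Next in line comes free energy, and here the step has a barrier of 24.3 kcal/mol in free energy (harmonic, 1 atm) above the separated molecules at ωB97M-V/def2-TZVP//B3LYP-D3(BJ)/def2-SVP in the gas phase. The barrier, counted from the separated molecules, rises by 12.9 kcal/mol when free energy (harmonic, 1 atm) takes the place of electronic energy at B3LYP-D3(BJ)/def2-SVP in the gas phase. With the low modes handled separately, the calculation arrives at a barrier of 25.5 kcal/mol in free energy (low modes after Grimme, 1 atm) above the separated molecules at ωB97M-V/def2-TZVP//B3LYP-D3(BJ)/def2-SVP in the gas phase. With the standard state switched and the harmonic treatment kept, the figure is a barrier of 22.4 kcal/mol in free energy (harmonic, 1 M) above the separated molecules at ωB97M-V/def2-TZVP//B3LYP-D3(BJ)/def2-SVP in the gas phase. Make both switches and the step has a barrier of 23.6 kcal/mol in free energy (low modes after Grimme, 1 M) above the separated molecules at ωB97M-V/def2-TZVP//B3LYP-D3(BJ)/def2-SVP in the gas phase.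

That leaves the ring product at the end of the path. The cheaper level finds a reaction energy of -54.1 kcal/mol in electronic energy between the minima at the two ends of the path at B3LYP-D3(BJ)/def2-SVP in the gas phase. The step has a reaction energy of -62.0 kcal/mol in electronic energy between the minima at the two ends of the path at ωB97M-V/def2-TZVP//B3LYP-D3(BJ)/def2-SVP in the gas phase.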